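In `O=C[C@@H:4]1[CH:9]=[N:8][CH2:6]1>>O=C/[CH:4]=[CH:9]\[N:8]=[CH2:6]`, C4-C6 is the one bond that has to break, and the bonds to be made are the double bonds C4-C9 and N8-C6. As drawn, from left to right, this step is a four-electron ring opening of a 1-azetine. Start with the reactant. It is a four-membered ring of three carbons and one nitrogen: C4, C9, N8 and C6 in that order around the ring, with C6 bonded back to C4. C9 and N8 share the ring's one double bond, and C9 carries one hydrogen. N8 carries no hydrogen and has C6 as its other neighbour. C6 is a methylene carbon, bonded to N8 and C4. C4 is the substituted ring atom: beyond C9 and C6 it holds one hydrogen and a formyl group. It is also the molecule's one stereocentre, drawn with a defined configuration. None of the formyl group's bonds changes, and every hydrogen stays on its carbon. C4-C6 breaks and the ring is gone; C4-C9 rises to a double bond, N8-C6 rises to a double bond, and C9-N8 drops to a single bond. The product is an open chain with a methylene end: C6 is a terminal carbon double-bonded to N8, C9 keeps its hydrogen and bears N8 through a single bond, and C4 bears the formyl group and its hydrogen on the new double bond to C9. Across that new double bond, the formyl group and N8 stand on the same side as drawn. Counted from the reactant at its lowest located minimum: electronic energies, gas phase, geometries from B3LYP-D3(BJ)/def2-SVP throughout. From B3LYP-D3(BJ)/def2-SVP to B3LYP-D3(BJ)/def2-TZVP this step's barrier goes from 25.1 kcal/mol to 23.7 kcal/mol: by -1.4 kcal/mol. In its class, 328 steps computed alike, the same change comes to -1.3 kcal/mol in the median and to between -1.7 kcal/mol and -0.7 kcal/mol in eight of ten: this step lies inside that span. What to allow for on a next step of this class computed alike: 0.6 kcal/mol around the barrier at B3LYP-D3(BJ)/def2-SVP with the class's median added, as in eight of ten or more of these steps. For this step too the sum came within the allowance: 23.8 kcal/mol, 0.1 kcal/mol from its barrier at B3LYP-D3(BJ)/def2-TZVP.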